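`C[c:9]1[n:8][n:4][cH:7][n:6][n:3]1.C1CC1[CH:11]=[CH2:2]>>C[C@@:9]12[N:8]=[N:4][C@@H:7]([N:6]=[N:3]1)[CH2:2][C@H:11]2C1CC1`

`C[c:9]1[n:8][n:4][cH:7][n:6][n:3]1.C1CC([CH:11]=[CH2:2])C1>>C[C@@:9]12[N:8]=[N:4][C@@H:7]([N:6]=[N:3]1)[CH2:2][C@H:11]2C1CCC1`

As drawn, from left to right, either reaction is a Diels-Alder reaction of an azine with an alkene or allene.

The one change between the two structures is the ring on the alkene: three carbons in the cyclopropyl member, four carbons in the cyclobutyl member. That ring hangs by one of its carbons from C11, the substituted end of the C11-C2 double bond; C2 is a bare methylene end. Note for later: the group sits directly on an atom that gains a bond.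

The azine, identical in both members, is a tetrazine: a six-membered ring of four nitrogens and two carbons. Going round it: C9, N8, N4, C7, N6, N3. C9 carries a methyl group, C7 a hydrogen.

Same bond changes in both members. Two bonds form: C9-C11 and C7-C2. Nothing breaks as drawn, and no atom leaves. C11-C2 drops to a single bond. N8-N4 and N3-N6 each rise to a double bond. C9-N8, C9-N3, N4-C7 and N6-C7 each drop to a single bond.

Each product is a bicycle with C9 and C7 as bridgeheads, joined by three two-atom bridges: N8-N4, N3-N6 and C11-C2. The methyl group stays on C9, and the intact cyclopropyl or cyclobutyl ring stays on C11.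

At 1.0 kcal/mol or less a gap counts as too close to call; both levels use one set of geometries, optimised at B3LYP-D3(BJ)/def2-SVP; the two barriers have the same kind of zero: the separated molecules; electronic energy and the gas phase apply to every barrier here.

At B3LYP-D3(BJ)/def2-SVP, the cyclopropyl member has a barrier of 10.0 kcal/mol and the cyclobutyl member one of 8.6 kcal/mol; between the two lies a gap of 1.4 kcal/mol, the cyclobutyl member being the lower.

For the cyclopropyl member the barrier at B3LYP-D3(BJ)/def2-TZVP is 13.5 kcal/mol, for the cyclobutyl member it is 12.5 kcal/mol; the gap, 1.0 kcal/mol, is too close to call.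

The barriers move by +3.5 kcal/mol for the cyclopropyl member and by +3.9 kcal/mol for the cyclobutyl member between B3LYP-D3(BJ)/def2-SVP and B3LYP-D3(BJ)/def2-TZVP; taken as the cyclobutyl member's barrier less the cyclopropyl member's, the gap is -1.4 kcal/mol at B3LYP-D3(BJ)/def2-SVP and -1.0 kcal/mol at B3LYP-D3(BJ)/def2-TZVP, a move of 0.4 kcal/mol.

Across 406 counted pairs of 314 reactions in this class, 4.3 kcal/mol is the median size of a barrier's move and 0.6 kcal/mol that of a gap's; eight of ten gaps move by 1.3 kcal/mol or less; the order that is called at B3LYP-D3(BJ)/def2-SVP, in 254 pairs, stands at B3LYP-D3(BJ)/def2-TZVP in 203, is turned round in none and is too close to call in 51; this pair is among those counted.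

Turning to a further pair of the class, carry the gap over from B3LYP-D3(BJ)/def2-SVP to B3LYP-D3(BJ)/def2-TZVP unchanged and allow 1.3 kcal/mol, which covers eight cases of ten; the barriers themselves move at least twice as far: 4.3 kcal/mol in the median against 0.6 kcal/mol; the 1.3 kcal/mol comes from the spread of the gaps' moves and says nothing of the error of either level.

Worked on this pair: a move of 0.4 kcal/mol, within the allowance of 1.3 kcal/mol; the order of the two is called at B3LYP-D3(BJ)/def2-SVP and too close to call at B3LYP-D3(BJ)/def2-TZVP.

How often such an estimate holds was counted on some computed cases of the class; for further cases it may hold less often.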